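In `N[c:5]1[n:1]o[c:7](O)[cH:2]1>>N[C:5]1=[CH:2][C@:7]2(O)O[N:1]12`, which bonds have to be made and broken: does C7-N1 form, what happens to C7-C2, C5-C2 and C5-N1, and what barrier does the step carry?

A carbon-nitrogen bond forms, an aromatic carbon-carbon bond becomes a double bond, an aromatic carbon-carbon bond becomes a single bond, an aromatic carbon-nitrogen bond becomes a single bond, an aromatic carbon-oxygen bond becomes a single bond and an aromatic nitrogen-oxygen bond becomes a single bond: this pattern the step shares with the other members of its class, steps that start from one molecule, all from two public data sets, all recomputed at one level. In the steps of one class the same bonds change and the same ones share an atom; the members have at most 10 non-hydrogen atoms.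

Take the drawing atom by atom. The reactant is one molecule, an isoxazole: a five-membered ring that runs C5, N1, the ring oxygen, C7, C2 and back to C5. C5 carries an amino group, C7 carries a hydroxy group, and C2 carries the only hydrogen on the ring. Written with localised bonds, the ring has one double bond at C5-N1 and another at C7-C2, while C5-C2 is single. C7 and N1 are both bonded to the ring oxygen and share no bond with each other.

The C7-N1 bond forms, joining those two atoms across the ring. C7-C2 drops to a single bond, C5-N1 drops to a single bond, and C5-C2 rises to a double bond. The product has two fused rings that share the new C7-N1 bond: a three-membered ring of C7, N1 and the oxygen, and a four-membered ring of C7, N1, C5 and C2. C7 now bears four single bonds, one of them to its hydroxy group, and N1 bears three, while C5 holds its amino group on the new double bond to C2.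

One level throughout, B3LYP-D3(BJ)/def2-SVP, geometries and harmonic frequencies included; 298.15 K, an ideal gas at 1 atm; in this class one molecule passes through the saddle point; each barrier is taken from the minimum at the reactant end of the path. Three terms lead from the electronic barrier to the free energy of activation: zero-point energy, thermal enthalpy, and minus the temperature times the entropy, each as a change. A correction of -2.8 kcal/mol leads from this step's barrier of 76.9 kcal/mol in electronic energy to 74.1 kcal/mol in free energy. -0.2 kcal/mol is the entropy term by itself: translation and nearly all rotation of the single molecule carry through to the saddle point unchanged. Four in five of 32 counted steps of the class show a correction from -4.0 kcal/mol to -2.4 kcal/mol, median -3.5 kcal/mol; this step's correction lies inside that range. With only the electronic barrier of a further step in hand: take off 3.5 kcal/mol, keep 1.1 kcal/mol as margin; at least four of five counted steps lay inside. Tried on this step: 76.9 kcal/mol with 3.5 kcal/mol taken off comes to 73.4 kcal/mol; the calculation gives 74.1 kcal/mol: 0.7 kcal/mol off, inside the margin.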